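What are the molecules on both sides of the reaction `CC(=O)[C:2](C)=[N+:3]=[N-:9].COC[N:8]=[CH2:1]>>COC[N:8]1[N:9]=[N:3][C@:2](C)(C(C)=O)[CH2:1]1`, what stands at the reacting atoms, and which bonds between labelled atoms are new or gone?

As drawn, C2 of `CC(=O)[C:2](C)=[N+:3]=[N-:9]` carries a methyl group and an acetyl group and is doubly bonded to N3, which is doubly bonded to the terminal N9; N3 bears the formal positive charge and N9 the formal negative charge. The imine `[CH2:1]=[N:8]COC` has a methylene end, C1, doubly bonded to N8, and N8 carries a methoxymethyl group.

The step drawn here, read from left to right, is a 1,3-dipolar cycloaddition of a diazo compound to an imine.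

The two reactants join into one product, `COC[N:8]1[CH2:1][C@@:2](C)(C(C)=O)[N:3]=[N:9]1`, whose ring has five atoms: three nitrogens and two carbons. Two bonds form, the new bonds being C2-C1 and N9-N8. C2-N3 drops to a single bond, and C1-N8 drops to a single bond. No bond between the labelled atoms is lost outright, and no atom leaves. The formal charges on N3 and N9 are gone in the product. C2 now holds four different substituents, the methyl group, the acetyl group, N3 and C1, and the product is drawn with one defined configuration at this carbon.

The geometries come from B3LYP-D3(BJ)/def2-SVP and stay the same at both levels; a reaction energy is the difference between the separate, relaxed molecules of the two sides; all energies are electronic energies in the gas phase. For this step the calculation gives a reaction energy of -23.4 kcal/mol at M06-2X/def2-TZVP and of -27.6 kcal/mol at ωB97M-V/def2-TZVP; that is a shift of -4.2 kcal/mol. Over 68 counted steps of this class, the shift has its median at -3.7 kcal/mol; -4.2 kcal/mol to -2.9 kcal/mol holds eight of ten; this step is among those counted and lies at the lower end of that span. As to a further step of the class, the class's rule gives that step's reaction energy at ωB97M-V/def2-TZVP as the one at M06-2X/def2-TZVP less 3.7 kcal/mol, give or take 0.8 kcal/mol (how far that span reaches from its median); the margin tells how well the one level can stand in for the other in this class, not how accurate either is. Applied to this step, the rule turns -23.4 kcal/mol into -27.1 kcal/mol (less 3.7 kcal/mol), against -27.6 kcal/mol at ωB97M-V/def2-TZVP, a gap of 0.5 kcal/mol, inside the margin.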